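`[N-:1]=[N+:7]=[O:9].CC(=O)[C:2]1=[CH:8]C(=O)C=CC1=O`

The reacting double bond C2-C8 lies in the six-membered ring of `CC(=O)[C:2]1=[CH:8]C(=O)C=CC1=O`. C2 carries the acetyl group, C8 carries a hydrogen, and each of the two is bonded to a ring carbonyl carbon. The other partner, `[N-:1]=[N+:7]=[O:9]`, is a chain of three atoms, N1, N7 and O9.

Which bonds must change? O9-C2 forms and N1-C8 forms, so a ring of five atoms closes onto the six-membered ring, and C2 ends with four bonds to atoms other than hydrogen. The product is `CC(=O)[C@@]12ON=N[C@@H]1C(=O)C=CC2=O`.

How high should the climb be? The forecaster reasoned that the three-atom partner is a very stable small molecule whose bending would be costly. It reasoned that the acetyl group and the ring carbonyls should ease the attack on the double bond, but that the stiffness of the three-atom partner would still keep the barrier high. For the reaction energy, the forecaster argued that two new single bonds would outweigh the loss of the carbon-carbon double bond and of the ring's conjugation, so that energy should be released.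

Before any energy, the convention: the level is ωB97M-V/def2-TZVP//B3LYP-D3(BJ)/def2-SVP in the gas phase and the energies are given in electronic energy, unless something else is named; a barrier is counted from the separated molecules. For the saddle point the calculation gives a barrier in electronic energy above the separated molecules at ωB97M-V/def2-TZVP//B3LYP-D3(BJ)/def2-SVP in the gas phase that comes to 29.3 kcal/mol. On the height of this climb, the blind forecast of 31.0 kcal/mol for the barrier in electronic energy above the separated molecules at ωB97M-V/def2-TZVP//B3LYP-D3(BJ)/def2-SVP in the gas phase lies 1.7 kcal/mol over the calculated value and counts as a hit.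

What separates the two sides of the step is a reaction energy of -2.8 kcal/mol in electronic energy between the separate, relaxed molecules of the two sides at ωB97M-V/def2-TZVP//B3LYP-D3(BJ)/def2-SVP in the gas phase. The blind forecast of -14.0 kcal/mol for the reaction energy in electronic energy between the separate, relaxed molecules of the two sides at ωB97M-V/def2-TZVP//B3LYP-D3(BJ)/def2-SVP in the gas phase lies 11.2 kcal/mol under the calculated value.

From where else can the climb be counted? The two partners form a complex, and from it the same saddle point has a barrier in electronic energy above the complex of the two partners at ωB97M-V/def2-TZVP//B3LYP-D3(BJ)/def2-SVP in the gas phase that comes to 33.1 kcal/mol.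

What do other levels make of the same geometries? Side by side, keeping the structures of the saddle point and of the minima on both sides as B3LYP-D3(BJ)/def2-SVP gave them, the barrier in electronic energy above the separated molecules in the gas phase is 24.8 kcal/mol at B3LYP-D3(BJ)/def2-SVP, 29.6 kcal/mol at B3LYP/6-31G(d), 27.2 kcal/mol at PBE0-D3(BJ)/def2-TZVP and 29.3 kcal/mol at ωB97M-V/def2-TZVP. Against the geometry's own level, in electronic energy in the gas phase, the change from B3LYP-D3(BJ)/def2-SVP to B3LYP/6-31G(d)//B3LYP-D3(BJ)/def2-SVP raises the barrier, counted from the separated molecules, by 4.8 kcal/mol. Likewise, in electronic energy in the gas phase, the change from B3LYP-D3(BJ)/def2-SVP to PBE0-D3(BJ)/def2-TZVP//B3LYP-D3(BJ)/def2-SVP raises the barrier, counted from the separated molecules, by 2.4 kcal/mol.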